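`C(N)(=O)c1[cH:5][n:8]c2n(c1)nc(c2)-c1ccc(Oc2ccccc2)cc1.C([CH2:2][Br:3])=C`

A: The bonds at stake are N8-C2 and C2-Br3, in `C(N)(=O)c1[cH:5][n:8]c2n(c1)nc(c2)-c1ccc(Oc2ccccc2)cc1.C([CH2:2][Br:3])=C>>[cH:5]1[n+:8](c2n(nc(c2)-c2ccc(Oc3ccccc3)cc2)cc1C(=O)N)[CH2:2]C=C.[Br-:3]`. N8-C2 forms and C2-Br3 breaks.

B: What sits on those atoms?

A: C2 is a methylene carbon carrying bromine and a vinyl group. N8 is a ring nitrogen bonded to C5 and to a fusion carbon, with no substituent of its own.

B: And the rest of the substrate?

A: It has a six-membered ring fused to a five-membered ring. The ring carbon beside C5 carries the amide group, and the five-membered ring carries a phenoxyphenyl group. In the product, N8 bears the allyl group and a formal positive charge, and bromine appears as bromide.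

B: What do we call this step?

A: The drawing shows an SN2 attack on an alkyl halide by the ring nitrogen of a pyridine-type ring.

B: Then the open questions. How far apart are N8 and C2 at the transition state? How stretched is C2-Br3?

A: Take the lengths. The reactant has C2-Br3 at 1.96 Å at the start of the path. The saddle point shows 1.87 Å for N8-C2 and 2.61 Å for C2-Br3 in the transition state.

B: And the product side?

A: The product has an N8-C2 distance of 1.45 Å at the path's end.

B: What is the angle at C2 in the saddle point?

A: The optimised structure shows N8-C2-Br3 at 169° at the saddle.

B: How much bond is there at those distances?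

A: Here Wiberg bond orders and charges come from GFN2-xTB. The calculation gives an N8-C2 bond order of 0.45 at the saddle point alongside a C2-Br3 bond order of 0.36.

B: What about C5-N8 inside the ring?

A: The ring shows a C5-N8 bond order of 1.48.

B: Which partner gives electrons?

A: The substrate has given up charge at the saddle point, and the allyl bromide has taken up charge at the saddle point.

B: How high is the step?

A: Now the energies: the zero is the partners' complex, in gas-phase free energy (298 K, 1 atm, low modes after Grimme), save where noted. Structures and energies were taken from OrbMol v2, a neural network potential. The computation gives a barrier that comes to 37.6 kcal/mol. The barrier comes from a single starting conformer. The potential imitates ωB97M-V with def2-TZVPD.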